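`C[BH-:9](C)[N+:5](C(F)F)=[C:6](C)C>>C[B:9](C)[N:5](C(F)F)[CH:6](C)C`

`COC(=O)C[N+:5]([BH-:9](C)C)=[C:6](C)C>>COC(=O)C[N:5]([B:9](C)C)[CH:6](C)C`

As drawn, from left to right, either reaction is a hydride shift from boron to carbon in the Lewis adduct of a borane and an imine.

Both molecules share one core. The boron B9 carries two methyl groups and the hydrogen H9, and it is bonded to N5. N5 is joined by a double bond to C6, and C6 carries two methyl groups. As drawn, N5 has the formal plus charge and B9 the formal minus charge, which leaves each molecule neutral overall. In the difluoromethyl member and the (methoxycarbonyl)methyl member alike, the H9-C6 bond forms and the B9-H9 bond breaks. In the same step, C6-N5 drops to a single bond. One group differs, and it sits directly on N5, the atom that links B9 and C6. In the difluoromethyl member, that group is a single carbon bearing two fluorines and one hydrogen. In the (methoxycarbonyl)methyl member, it is a methylene carrying a methyl ester, whose carbonyl carbon stands two bonds from N5. Each product is a neutral aminoborane. B9 keeps its two methyl groups and has no formal charge. N5 holds the boron, the varied group and an isopropyl group, whose central carbon C6 bears the former H9.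

The zero of both barriers is the reactant at its lowest located minimum; electronic energy and the level B3LYP-D3(BJ)/def2-SVP apply to every barrier here; no lower barrier is named where the two lie within 1.0 kcal/mol; the energies in both media rest on the geometries optimised in the gas phase.

In the gas phase, the difluoromethyl member has a barrier of 20.7 kcal/mol and the (methoxycarbonyl)methyl member one of 24.4 kcal/mol; the gap is 3.7 kcal/mol, and the lower barrier is the difluoromethyl member's.

The difluoromethyl member comes to a barrier of 22.1 kcal/mol in a conductor-like polarizable continuum model of acetonitrile, the (methoxycarbonyl)methyl member to one of 27.3 kcal/mol, a gap of 5.2 kcal/mol with the difluoromethyl member as the lower.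

From the gas phase to the conductor-like model of acetonitrile the difluoromethyl member's barrier moves by +1.4 kcal/mol and the (methoxycarbonyl)methyl member's by +2.9 kcal/mol; taken as the (methoxycarbonyl)methyl member's barrier less the difluoromethyl member's, the gap is +3.7 kcal/mol in the gas phase and +5.2 kcal/mol in the conductor-like model of acetonitrile, a move of 1.5 kcal/mol.

Across 115 counted pairs of 80 reactions in this class, a gap moves by 0.5 kcal/mol in the median where a barrier moves by 2.7 kcal/mol (sizes alone), and by 1.0 kcal/mol or less in eight pairs of ten; the order that is called in the gas phase, in 75 pairs, stands in the conductor-like model of acetonitrile in 65, is turned round in none and is too close to call in 10; the count takes in this pair too.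

As for a further pair of this class, the gap in the conductor-like model of acetonitrile is usually found within 1.0 kcal/mol of the gap in the gas phase; against a gap's 0.5 kcal/mol, a barrier's own median move is 2.7 kcal/mol: twice as much or more; how true the continuum model is lies outside these numbers.

Worked on this pair: a move of 1.5 kcal/mol, beyond the allowance of 1.0 kcal/mol; and the order stands: the lower barrier is the difluoromethyl member's in the gas phase and in the conductor-like model of acetonitrile.

How often such an estimate holds was counted on some computed cases of the class; for further cases it may hold less often.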